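`C1COC(/[CH:3]=[CH:2]\[CH2:7][N:9]=[N+:5]=[N-:1])O1>>C1COC([C@@H:3]([N:1]=[N+:5]=[N-:9])[CH:2]=[CH2:7])O1`

`CC(C)(C)/[CH:3]=[CH:2]\[CH2:7][N:9]=[N+:5]=[N-:1]>>CC(C)(C)[C@H:3]([CH:2]=[CH2:7])[N:1]=[N+:5]=[N-:9]`

The pair shown is made of two reactions of a single class: each time, from left to right as drawn, a [3,3]-sigmatropic shift of an allylic azide (Winstein rearrangement).

Both the 1,3-dioxolan-2-yl member and the tert-butyl member run through the same chain of atoms, C3, C2, C7, N9, N5 and N1, and the changes along that chain are the same in each. On the left-hand side stands an open-chain allylic azide: the azide group is attached to C7 through N9, and N1 is its free end. On the right-hand side stands an isomer of that azide: the azide group is attached to C3 through N1, N9 is now the free end, and C2 and C7 make up a vinyl group. The right-hand side has the new bond N1-C3, and N9-C7 is gone. C2-C3 drops to a single bond, and C7-C2 rises to a double bond.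

The one group that differs is the group on C3. In the 1,3-dioxolan-2-yl member it is a ring of three carbons and two oxygens, joined to C3 through the ring carbon between the two oxygens. In the tert-butyl member it is a carbon bearing three methyl groups. On the left-hand side this group sits on an atom whose bonds change, two bonds along the chain from C7. On the right-hand side it sits on that same atom, C3, right beside the new bond to N1.

Reactants and products keep the structures optimised at B3LYP-D3(BJ)/def2-SVP, at whichever level their energy is computed; both reaction energies are defined alike: the difference between the reactant and the product, each at its lowest located minimum, with the left-hand side subtracted; lower means more negative or less positive, and a lower member is named only where the two differ by more than 1.0 kcal/mol; what is compared throughout is the electronic reaction energy in the gas phase.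

At B3LYP/def2-SVP, 0.2 kcal/mol is computed as the reaction energy of the 1,3-dioxolan-2-yl member, -2.6 kcal/mol as that of the tert-butyl member; the two differ by 2.8 kcal/mol, with the tert-butyl member the lower.

For the reaction energy at B3LYP-D3(BJ)/def2-SVP the calculation returns -0.4 kcal/mol for the 1,3-dioxolan-2-yl member and -3.2 kcal/mol for the tert-butyl member; the difference comes to 2.8 kcal/mol, and the lower value belongs to the tert-butyl member.

The difference, the tert-butyl member's reaction energy less the 1,3-dioxolan-2-yl member's, is itself a reaction energy: that of a formal exchange, the tert-butyl member's reaction run forwards and the 1,3-dioxolan-2-yl member's run backwards.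

On going from B3LYP/def2-SVP to B3LYP-D3(BJ)/def2-SVP the reaction energy of the 1,3-dioxolan-2-yl member shifts by -0.6 kcal/mol, the one of the tert-butyl member by -0.6 kcal/mol; the difference is -2.8 kcal/mol both times: unchanged to the tenth.

For 107 counted pairs from 83 reactions of the class, one reaction energy shifts by 0.6 kcal/mol and a pair's difference by 0.4 kcal/mol (median sizes); in eight pairs out of ten the difference changes by 0.9 kcal/mol at most; a lower member is named at B3LYP/def2-SVP in 82 pairs; at B3LYP-D3(BJ)/def2-SVP that member stays lower in 78, gives way in 1, and the call is too close in 3; the pairs counted for the class include this pair.

Looking ahead to the next pair of this class, carry the difference at B3LYP/def2-SVP over unchanged; eight times out of ten the difference at B3LYP-D3(BJ)/def2-SVP lies within 0.9 kcal/mol of that; of the 82 ranked pairs the ranking survives in 78; a difference changes by 0.4 kcal/mol in the median, a reaction energy on its own shifts by 0.6 kcal/mol: more, though not twice as much; agreement between the two settings is counted; the accuracy of either level is a separate matter.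

The rule holds exactly here: the difference is the same to the tenth at both settings; the tert-butyl member stays the lower member, at B3LYP/def2-SVP and at B3LYP-D3(BJ)/def2-SVP.

How often such an estimate holds was counted on some computed cases of the class; for further cases it may hold less often.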